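What does a forecaster see first in `C=C(OC)/[CH:8]=[CH:6]\[CH:4]=[CH:3]/[CH2:2]C(=O)OC>>C=C(OC)[CH2:8]/[CH:6]=[CH:4]\[CH:3]=[CH:2]\C(=O)OC`? The forecaster thought of one hydrogen carried along a chain of carbons.

The step drawn here, read from left to right, is a [1,5]-sigmatropic hydrogen shift.

The drawing shows where that hydrogen goes. H2 sits on C2, a saturated carbon that also carries the ester group. C8 stands at the far end of the conjugated chain C8, C6, C4, C3, C2, and it is joined to the carbon that bears the methoxy group and the methylene end. The new bond H2-C8 forms and H2-C2 breaks. In the drawn product C2-C3 and C4-C6 are double bonds, while C3-C4 and C6-C8 are single bonds. The ester group now stands on a double bond, and C8 has become saturated.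

What should the substituents do to the climb? The forecaster reasoned that the ester group on C2 should help delocalize the charge and radical-like character developing there. It argued that the methoxy-bearing vinyl group should act as a donor at the receiving end of the chain. That mild push-pull arrangement should lower the barrier relative to an unsubstituted chain. The forecaster judged that a shift of this kind should remain costly even with such help.

How should the saddle point look? The forecaster reasoned that hydrogen shifts of this type should be inherently fairly symmetric, and it expected a central transition state. It expected the two partial bonds to be close in length, with the breaking H2-C2 a little shorter than the forming H2-C8.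

The climb is the next question. What follows is electronic energy at ωB97M-V/def2-TZVP on geometries from B3LYP-D3(BJ)/def2-SVP in the gas phase wherever nothing else is named, with each barrier counted from the reactant at its lowest located minimum. Between the two end points the calculation places a -2.9 kcal/mol reaction energy in electronic energy between the separate, relaxed molecules of the two sides at ωB97M-V/def2-TZVP//B3LYP-D3(BJ)/def2-SVP in the gas phase. As for the surroundings, going from the gas phase to the SMD (solvation model based on density) continuum model of acetonitrile at B3LYP-D3(BJ)/def2-SVP, in electronic energy, moves the barrier, counted from the reactant at its lowest located minimum, by 0.6 kcal/mol, which counts as about the same, and going from the gas phase to the SMD (solvation model based on density) continuum model of toluene at B3LYP-D3(BJ)/def2-SVP, in electronic energy, moves the barrier, counted from the reactant at its lowest located minimum, by 0.3 kcal/mol, which counts as about the same. Now the height itself. The barrier in electronic energy above the reactant at its lowest located minimum in the gas phase, always with the saddle point and the minima on both sides as optimised at B3LYP-D3(BJ)/def2-SVP, comes to 33.9 kcal/mol at B3LYP-D3(BJ)/def2-SVP, 36.0 kcal/mol at M06-2X/6-311+G(d,p), 36.0 kcal/mol at M06-2X/6-31G(d), 31.6 kcal/mol at PBE0-D3(BJ)/def2-SVP and 35.8 kcal/mol at ωB97M-V/def2-TZVP. The blind forecast of 30.0 kcal/mol for the barrier in electronic energy above the reactant at its lowest located minimum at ωB97M-V/def2-TZVP//B3LYP-D3(BJ)/def2-SVP in the gas phase came out 5.8 kcal/mol too low.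

Where is the hydrogen at the top of the climb? The journey opens with H2-C2 at 1.10 Å at the reactant end of the path. The saddle point brings H2-C2 at 1.42 Å at the transition state. The forecast of 1.38 Å for H2-C2 came out 0.04 Å too short, which counts as a hit.

The receiving carbon comes next. The product carries H2-C8 at 1.10 Å at the product end of the path. The saddle point has H2-C8 at 1.47 Å at the transition state. The forecast of 1.46 Å for H2-C8 came out 0.01 Å too short, which counts as a hit. H2-C2 at the transition state, 1.42 Å, is shorter than H2-C8, 1.47 Å.

One question is left, on the bonds at the saddle point. The bond orders are of Wiberg's kind, in the IAO basis and the charges are IAO charges, at B3LYP-D3(BJ)/def2-SVP. The path runs in one stage, and along the path H2-C2 and H2-C8 change together. The moving hydrogen shows a bond order of 0.46 for H2-C2 at the transition state and a bond order of 0.42 for H2-C8. Along the chain, the saddle point has a bond order of 1.33 for C2-C3 and a bond order of 1.47 for C4-C6. The same chain also has a bond order of 1.45 for C3-C4 and a bond order of 1.33 for C6-C8. For the hydrogen's two bonds, H2-C2 has made 50% of its change in bond order, and H2-C8 has made 45% of its change in bond order. The two forming and breaking bonds have made 48% of their change in bond order on average. The blind forecast that the transition state would be central holds: the transition state is central.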